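Let us begin with what stands around the reacting atoms in the drawing, `c1cc[n:3]cc1.C1CC1[CH2:9][Br:6]>>c1cc[n+:3]([CH2:9]C2CC2)cc1.[Br-:6]`. N3 sits in the ring of `c1cc[n:3]cc1`, between two ring carbons, and carries no group of its own. The ring of that molecule has six members. In `C1CC1[CH2:9][Br:6]`, C9 is a methylene carbon joined to Br6 and to one carbon of a second ring. That second ring has three members. On the right of the arrow N3 carries a formal positive charge and Br6 stands alone as an anion. So N3-C9 forms and C9-Br6 breaks. As drawn, from left to right, this step is a Menshutkin-type alkylation of an azine at nitrogen by an alkyl halide.

Before any numbers, we retell a blind forecast made from these structures. The forecaster reasoned that N3 would be a moderate nucleophile and that a primary methylene would be easy to attack. It expected bromide to be a good leaving group, and it expected the three-membered ring to give C9 limited help. The forecaster concluded that these features should set the height of the barrier. The forecaster pictured a transition state lying central, since a polar medium should bring the charged product close to the neutral reactants. The forecaster judged that the carbon-bromine bond would change earlier than the nitrogen-carbon bond, because the bond to the leaving group should stretch while the new bond stays long. It expected one continuous stage through a single transition state, with no intermediate.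

Now we walk the path. The level is B3LYP-D3(BJ)/ma-def2-SVP (with p functions on hydrogen) in a conductor-like polarizable continuum model of acetonitrile and the energies are given in electronic energy, unless something else is named; a barrier is counted from the complex of the two partners; the geometries were optimised in that medium too. The charges are IAO charges and the bond orders are of Wiberg's kind, in the IAO basis. Our eyes go to N3-C9 and C9-Br6: at 1% of the stretch of the path in which the bonds change the electronic energy at B3LYP-D3(BJ)/ma-def2-SVP (with p functions on hydrogen) in a conductor-like polarizable continuum model of acetonitrile is 5.9 kcal/mol above the complex of the two partners, with N3-C9 at 2.79 Å (bond order 0.03), C9-Br6 at 2.11 Å (0.85).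

Where on this stretch does the transition state lie? The transition state comes at 41% of the stretch of the path in which the bonds change. Back to N3-C9 and C9-Br6 at that saddle point: at 41% of the stretch of the path in which the bonds change the electronic energy at B3LYP-D3(BJ)/ma-def2-SVP (with p functions on hydrogen) in a conductor-like polarizable continuum model of acetonitrile is 12.7 kcal/mol above the complex of the two partners, with N3-C9 at 2.37 Å (bond order 0.21), C9-Br6 at 2.56 Å (0.43). Setting the two bonds side by side there, C9-Br6 is further along than N3-C9 at the transition state. The blind forecast that the transition state would be central does not hold: judged by how far the bond changes have come at the transition state, 38% on average (under 40% early, over 60% late), the transition state is early; the per cent of the stretch says where it lies on the way, which is another measure.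

And do the two bonds change together or one after the other? The blind forecast that C9-Br6 would change before N3-C9 along the path has the numbers leaning in its favour: they put C9-Br6 ahead, though not by enough on every measure for a firm call.

How high is the climb? The calculation gives a barrier in electronic energy above the complex of the two partners at ωB97M-V/def2-TZVP//B3LYP-D3(BJ)/ma-def2-SVP (with p functions on hydrogen) in a conductor-like polarizable continuum model of acetonitrile that comes to 18.1 kcal/mol. Beside it stands a barrier in electronic energy above the complex of the two partners at B3LYP-D3(BJ)/ma-def2-SVP (with p functions on hydrogen) in a conductor-like polarizable continuum model of acetonitrile that comes to 12.7 kcal/mol. The blind forecast of 23.0 kcal/mol for the barrier in electronic energy above the complex of the two partners at B3LYP-D3(BJ)/ma-def2-SVP (with p functions on hydrogen) in a conductor-like polarizable continuum model of acetonitrile was 10.3 kcal/mol too high.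

Does the path break into separate stages? The blind forecast that the path would run in one stage holds: the path has a single stage.

We look once more at C9 and its two neighbours, N3 and Br6: at 100% of the stretch of the path in which the bonds change the electronic energy at B3LYP-D3(BJ)/ma-def2-SVP (with p functions on hydrogen) in a conductor-like polarizable continuum model of acetonitrile is 11.1 kcal/mol below the complex of the two partners, with N3-C9 at 1.63 Å (bond order 0.84), C9-Br6 at 3.19 Å (0.03). At 100% of that stretch the path is not yet at its end: the energy there lies 11.5 kcal/mol above the minimum at the product end of the path. For the whole path the calculation finds a reaction energy of -22.6 kcal/mol in electronic energy between the minima at the two ends of the path at B3LYP-D3(BJ)/ma-def2-SVP (with p functions on hydrogen) in a conductor-like polarizable continuum model of acetonitrile. At this level, and measured between those minima, the charged product lies lower relative to the neutral reactants than the forecaster expected.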